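`O=[C:3]=[CH:9]F.CC(C)(C)C[CH:6]=[O:2]`

Start with what sits on the reacting atoms. C9, the end carbon of the ketene, carries one hydrogen and one group that changes from member to member. Its neighbour C3 carries only its double bonds, one to C9 and one to the ketene oxygen. On the other partner, C6 is the aldehyde carbon. It carries one hydrogen, the double bond to O2 and a methylene group, and that methylene leads on to a tert-butyl group. This aldehyde, `CC(C)(C)CC=O`, is the same in all four members. The four ketenes are `O=C=CF`, `CC=C=O`, `O=C=CCl` and `O=C=CBr`, which are the fluoro, methyl, chloro and bromo members in that order.

Taking the fluoro member as the drawn example, the whole change is `O=[C:3]=[CH:9]F.CC(C)(C)C[CH:6]=[O:2]>>CC(C)(C)C[C@H:6]1[C@H:9](F)[C:3](=O)[O:2]1`. Two bonds form in every member: C9-C6 and C3-O2. C9-C3 drops to a single bond, and C6-O2 drops to a single bond. The product as drawn is a four-membered lactone, a ring of three carbons and one oxygen with a carbonyl group on one of the ring carbons. In that ring C9 lies between C3 and C6, and O2 lies on the opposite corner, also between C3 and C6.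

What differs sits directly on a reacting atom. The varying group is bonded to C9, the carbon that joins C6 in the new ring and stays bonded to C3. As drawn, the members fall into two groups. The fluoro, chloro and bromo members put a halogen atom on C9, and they differ only in which halogen it is. The methyl member puts a carbon there. The aldehyde side and the ring that closes are the same throughout.

A forecaster who saw only these structures would have to rank the barriers from the group on C9 alone. The forecaster reasoned that the ketene would be the electrophilic partner. It reasoned that negative charge would gather around C9 at the transition state. The forecaster judged that the ranking would depend on two things: how well each group would carry that charge, and how strongly it would sharpen C3 as a target for O2. The forecaster thought that the methyl group would push electron density into the ketene and would make C3 a poorer target, and that this group would give the highest barrier. The forecaster thought that all three halogens would pull density out of the ketene, and that they would all lie below methyl. It argued that fluorine would help least of the three because its compact lone pairs would repel the charge next door and would feed back into the ketene double bond. The forecaster expected chlorine and bromine to spread the charge at C9 more comfortably, and it expected bromine to do this slightly better than chlorine. The forecaster concluded that the barriers would rise from bromo through chloro and fluoro to methyl.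

For the energies that come next, the level is ωB97M-V/def2-TZVP//B3LYP-D3(BJ)/def2-SVP in the gas phase and the energies are given in electronic energy, unless something else is named; a barrier is counted from the separated molecules. Now the barriers. The blind forecast that the barriers would rise in the order the bromo member, the chloro member, the fluoro member and the methyl member does not hold: in rising order of the barrier in electronic energy above the separated molecules at ωB97M-V/def2-TZVP//B3LYP-D3(BJ)/def2-SVP in the gas phase: the fluoro member, 10.5 kcal/mol; the chloro member, 15.7 kcal/mol; the bromo member, 17.2 kcal/mol; the methyl member, 22.1 kcal/mol. The calculation gives a range of 11.6 kcal/mol between the lowest and the highest value of the barrier in electronic energy above the separated molecules at ωB97M-V/def2-TZVP//B3LYP-D3(BJ)/def2-SVP in the gas phase in the series.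

With the barriers on the page, the useful question is what else changes from member to member, one quantity at a time. Begin with the shape of the saddle point, and with the bond between the aldehyde oxygen and the central ketene carbon. In rising order of the length of C3-O2 at the transition state: the bromo member, 1.66 Å, and the chloro member, 1.66 Å, and the methyl member, 1.66 Å, about the same; the fluoro member, 1.76 Å. The other new bond stands at a C9-C6 distance of 2.49 Å at the transition state of the fluoro member and a C9-C6 distance of 2.47 Å at the transition state of the chloro member. The remaining two have a C9-C6 distance of 2.44 Å at the transition state of the bromo member and a C9-C6 distance of 2.46 Å at the transition state of the methyl member.

Bond orders and charges come next, and charges are IAO charges and bond orders are Wiberg bond orders in the IAO basis, at B3LYP-D3(BJ)/def2-SVP. How far have the two new bonds come by that point? The two forming bonds have made 31% of their change in bond order on average at the transition state of the fluoro member, and the two forming bonds have made 38% of their change in bond order on average at the transition state of the chloro member. In the same way, the two forming bonds have made 39% of their change in bond order on average at the transition state of the bromo member, and the two forming bonds have made 41% of their change in bond order on average at the transition state of the methyl member. The transition state of the fluoro member is early, the transition state of the chloro member is early and the transition state of the bromo member is early. The transition state of the methyl member is central.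

How evenly do the two new bonds change? The optimised structures carry a synchronicity of 0.68 at the transition state of the chloro member and a synchronicity of 0.70 at the transition state of the bromo member. The remaining two carry a synchronicity of 0.72 at the transition state of the fluoro member and a synchronicity of 0.73 at the transition state of the methyl member.

Then the charges. Away from C9, the reacting atoms carry 0.41 e on C3 at the transition state of the fluoro member, 0.23 e on C6 and -0.34 e on O2. For comparison, the same three atoms carry 0.43 e on C3 at the transition state of the methyl member, 0.22 e on C6 and -0.34 e on O2. On the atom that bears the varying group, in rising order of the charge on C9 at the transition state: the bromo member, -0.40 e; the chloro member, -0.35 e; the methyl member, -0.30 e; the fluoro member, -0.05 e. Does the charge on C9 at the transition state go along with the barrier?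

Among the four members, in four of the six pairs that differ in both, the lower barrier in electronic energy above the separated molecules at ωB97M-V/def2-TZVP//B3LYP-D3(BJ)/def2-SVP in the gas phase goes with the less negative charge on C9 at the transition state, in the other two with the more negative: the two do not go one way together.

Now the reaction energies. In rising order of the reaction energy in electronic energy between the separate, relaxed molecules of the two sides at ωB97M-V/def2-TZVP//B3LYP-D3(BJ)/def2-SVP in the gas phase: the fluoro member, -46.1 kcal/mol; the chloro member, -39.3 kcal/mol; the bromo member, -37.9 kcal/mol; the methyl member, -35.2 kcal/mol. Does the reaction energy go along with the barrier here?

Among the four members, the reaction energy between the separate, relaxed molecules of the two sides rises with the barrier in electronic energy above the separated molecules at ωB97M-V/def2-TZVP//B3LYP-D3(BJ)/def2-SVP in the gas phase.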